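A: The forecaster could see the structures, the bonds that change, the level of theory and the medium, and it could see no number from the calculation. Here is the step as drawn: `[cH:6]1[cH:9][c:7](cc2oc(c3c(c12)CCCCCC3)=O)OS(=O)(=O)c1ccccc1.F[C:4](F)F>>[C:4](F)([C@H:9]1[C:7](C=c2oc(=O)c3c(c2=[CH:6]1)CCCCCC3)OS(=O)(c1ccccc1)=O)(F)F`

B: What can anyone read off that?

A: The substrate has three fused rings: a six-membered carbocycle, a six-membered lactone ring and an eight-membered ring holding six methylene groups. C7 bears the benzenesulfonate group, and C9 is the hydrogen-bearing ring carbon between C7 and C6. One bond forms, C9-C4, and none breaks. In the product, C9 carries the trifluoromethyl group and a hydrogen, and the radical centre is drawn on C7.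

A: The step is an attack of a small carbon radical at a ring carbon of a six-membered aromatic ring.

B: So how did the forecaster reason toward a barrier?

A: The forecaster reasoned that the step should be clearly exothermic, with an early transition state. It thought the trifluoromethyl radical strongly electrophilic and quick to react with arenes, so the intrinsic barrier should be small.

B: Did the substituents count for anything?

A: The forecaster judged that the sulfonate ester and the lactone carbonyl should pull density from the ring, and that this should raise the barrier slightly. The forecaster argued that the oxygen on C7 and the conjugation with the pyranone ring should help spread and stabilise the spin. The forecaster assumed that weak dispersion attraction between the two molecules should offset part of the intrinsic barrier.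

B: And the forming bond?

A: The forecaster inferred that an early transition state should mean a long C9-C4 bond, well short of a finished one.

B: How high is the climb, then?

A: Gas-phase electronic energy is meant, counted from the separated molecules. The origin of both geometries and energies is a neural network potential, OrbMol v2. The step has a 3.5 kcal/mol barrier. The blind guess of 4.0 kcal/mol for the barrier turned out 0.5 kcal/mol too high. The path was followed from one initial conformer.

B: And the energy of the whole step?

A: For the two sides there is a reaction energy that comes to -23.0 kcal/mol between the separate, relaxed molecules of both sides.

B: What happens in the ring around C9?

A: The computation gives a C7-C9 separation of 1.39 Å at the reactant end, a C7-C9 distance of 1.41 Å at the saddle point and a C7-C9 distance of 1.50 Å at the product end of the path. On the other side of C9 stand a C9-C6 distance of 1.38 Å at the reactant end, a C9-C6 distance of 1.41 Å at the saddle and a C9-C6 distance of 1.50 Å at the product end.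

B: Now the new bond.

A: The product has C9-C4 of length 1.54 Å at the path's end. The optimised saddle point has a C9-C4 length of 2.17 Å in the transition structure. The guess of 2.30 Å for C9-C4 lay 0.13 Å too long. The potential approximates ωB97M-V in def2-TZVPD. The energy of the separated reactants was raised by four tenths of a kcal/mol, to match DFT on like steps.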